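Look with me at the reaction as drawn: `CC(=O)[N-:2]/[N+:7](C)=[N:4]/C.C[C:9]#[C:8]Br>>CC(=O)[N:2]1[N:7](C)[N:4](C)[C:9](C)=[C:8]1Br`. Start on the left. N2 carries the acetyl group and a formal negative charge, N7 in the middle carries a methyl group and a formal positive charge, and N4 at the far end carries a methyl group and a double bond to N7. And the other molecule? C8 carries the bromine, C9 carries a methyl group, and a triple bond joins the two carbons. As drawn, from left to right, this step is a 1,3-dipolar cycloaddition of an azimine to an alkyne.

Which atoms meet? The product answers that: N4 is bonded to C9 and N2 to C8, so two new bonds form, N4-C9 and N2-C8. A ring of five atoms closes in the product, running N2, N7, N4, C9, C8. N4-N7 drops to a single bond, and C9-C8, drawn triple on the left, stands double on the right. At the saddle point, the reacting atoms form a ring of five atoms.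

Where does the geometry come from? The saddle point and the minima on both sides were optimised at B3LYP-D3(BJ)/def2-SVP, and every other level you meet here is a single point on those geometries. That leaves you two open questions. How far does the barrier differ once you leave the level of the geometry? And how high is it at each level? The level is B3LYP-D3(BJ)/def2-SVP in the gas phase and the energies are given in electronic energy, unless something else is named; a barrier is counted from the separated molecules.

Take the shifts one level at a time. Set against B3LYP-D3(BJ)/def2-SVP, B3LYP/6-31G(d)//B3LYP-D3(BJ)/def2-SVP raises the barrier, counted from the separated molecules, by 9.7 kcal/mol, both in electronic energy in the gas phase. Now the next level: set against B3LYP-D3(BJ)/def2-SVP, B3LYP-D3(BJ)/6-31G(d)//B3LYP-D3(BJ)/def2-SVP moves the barrier, counted from the separated molecules, by 0.5 kcal/mol, which counts as about the same, both in electronic energy in the gas phase.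

And the barriers themselves? With the saddle point and the minima on both sides kept as optimised at B3LYP-D3(BJ)/def2-SVP, the barrier in electronic energy above the separated molecules in the gas phase comes to 8.2 kcal/mol at B3LYP-D3(BJ)/def2-SVP, 17.9 kcal/mol at B3LYP/6-31G(d) and 7.6 kcal/mol at B3LYP-D3(BJ)/6-31G(d).

Last, what lies between the separated molecules on the left and the ring on the right? The calculation has a reaction energy in electronic energy between the separate, relaxed molecules of the two sides at B3LYP-D3(BJ)/def2-SVP in the gas phase that comes to -66.9 kcal/mol. Next comes a reaction energy in electronic energy between the separate, relaxed molecules of the two sides at B3LYP/6-31G(d)//B3LYP-D3(BJ)/def2-SVP in the gas phase that comes to -56.6 kcal/mol. Then you have a reaction energy in electronic energy between the separate, relaxed molecules of the two sides at B3LYP-D3(BJ)/6-31G(d)//B3LYP-D3(BJ)/def2-SVP in the gas phase that comes to -66.6 kcal/mol.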